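On the left of the drawing stand `C/[CH:6]=[N+:7](/C)[O-:3]`, which carries a methyl group and one hydrogen on C6 and a methyl group on N7, and `C[C:9]([N+](=O)[O-])=[CH2:2]`, which carries a methyl group and a nitro group on C9 and ends in the methylene carbon C2. On the right stands `C[C@@H:6]1[N:7](C)[O:3][C@@:9](C)([N+](=O)[O-])[CH2:2]1`. The step drawn here, read from left to right, is a 1,3-dipolar cycloaddition of a nitrone to an alkene.

In the nitrone, N7 bears the positive formal charge and O3 the negative one. Two bonds form: C6-C2 links the carbon of the nitrone to the methylene end of the alkene, and O3-C9 links the oxygen of the nitrone to the carbon that bears the nitro group. C6-N7 drops to a single bond, and C2-C9 drops to a single bond. No pair of atoms loses its bond altogether. The product contains a five-membered ring made up of C6, N7, O3, C9 and C2, in which the nitrogen and the oxygen are direct neighbours. N7 and O3 hold no formal charge there. C6 and C9 are both drawn as stereocentres, and C2 is a ring methylene lying between them.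

All energies are electronic energies in the gas phase; only the level of the energy changes: the geometries are those of B3LYP-D3(BJ)/def2-SVP; a reaction energy is the difference between the separate, relaxed molecules of the two sides. This step's reaction energy reads -35.7 kcal/mol at M06-2X/def2-TZVP and -37.7 kcal/mol at ωB97M-V/def2-TZVP; the shift is -2.0 kcal/mol. Over 482 counted steps of this class, the shift has its median at -1.6 kcal/mol; -2.5 kcal/mol to -0.8 kcal/mol holds eight of ten; among those counted, this step lies inside that span. For a further step of this class, take 1.6 kcal/mol off the value at M06-2X/def2-TZVP, and the result estimates its reaction energy at ωB97M-V/def2-TZVP, give or take 0.9 kcal/mol (how far the span above reaches from its median); what the margin covers is the shift's spread among the counted steps, not the error of either level. Worked on this step, -35.7 kcal/mol less 1.6 kcal/mol makes -37.3 kcal/mol, against -37.7 kcal/mol at ωB97M-V/def2-TZVP, a gap of 0.4 kcal/mol, inside the margin.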